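Before any number, what do the drawn structures say? In `C=CC[N+:8](=[CH2:9])[O-:2]` the nitrogen N8 carries a formal positive charge, an allyl group, the methylene carbon C9 through a double bond, and the negatively charged oxygen O2. In `FC(F)(F)[CH:6]=[CH2:1]` the alkene carbon C6 bears the trifluoromethyl group, while C1 is an unsubstituted methylene end. The product `C=CC[N:8]1[CH2:9][CH2:1][C@@H:6](C(F)(F)F)[O:2]1` holds a ring of five atoms as drawn, with the trifluoromethyl group on the carbon next to oxygen. To get there, C9-C1 forms and O2-C6 forms. C9-N8 drops to a single bond, and C1-C6 drops to a single bond as well. The allyl double bond appears unchanged on both sides of the arrow.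

What is the shape at the top of the path? At the saddle point the reacting atoms form a ring of five atoms, and the approach is endo. The geometries were optimised at B3LYP-D3(BJ)/def2-SVP in the gas phase.

How high is the barrier, and how far does the answer depend on the level at which it is asked? A sceptic first has to fix the convention: what follows is electronic energy at B3LYP-D3(BJ)/def2-SVP in the gas phase wherever nothing else is named, with each barrier counted from the separated molecules.

With that settled, the geometry's own level returns a 3.2 kcal/mol barrier in electronic energy above the separated molecules at B3LYP-D3(BJ)/def2-SVP in the gas phase. What do single points at the other levels say? One of them yields a 9.6 kcal/mol barrier in electronic energy above the separated molecules at B3LYP/6-31G(d)//B3LYP-D3(BJ)/def2-SVP in the gas phase. Next stands a 7.8 kcal/mol barrier in electronic energy above the separated molecules at M06-2X/6-311+G(d,p)//B3LYP-D3(BJ)/def2-SVP in the gas phase. The remaining level has a 9.3 kcal/mol barrier in electronic energy above the separated molecules at ωB97X-D/6-311+G(d,p)//B3LYP-D3(BJ)/def2-SVP in the gas phase.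

And what is released once the ring is closed? For the geometry's own level the calculation finds a -35.0 kcal/mol reaction energy in electronic energy between the separate, relaxed molecules of the two sides at B3LYP-D3(BJ)/def2-SVP in the gas phase. Beside it comes a -31.1 kcal/mol reaction energy in electronic energy between the separate, relaxed molecules of the two sides at B3LYP/6-31G(d)//B3LYP-D3(BJ)/def2-SVP in the gas phase. Then there is a -38.6 kcal/mol reaction energy in electronic energy between the separate, relaxed molecules of the two sides at M06-2X/6-311+G(d,p)//B3LYP-D3(BJ)/def2-SVP in the gas phase. The list closes with a -35.8 kcal/mol reaction energy in electronic energy between the separate, relaxed molecules of the two sides at ωB97X-D/6-311+G(d,p)//B3LYP-D3(BJ)/def2-SVP in the gas phase.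

What remains to ask is the size and direction of each shift in the barrier. Set against B3LYP-D3(BJ)/def2-SVP, B3LYP/6-31G(d)//B3LYP-D3(BJ)/def2-SVP raises the barrier, counted from the separated molecules, by 6.4 kcal/mol, both in electronic energy in the gas phase. Set against B3LYP-D3(BJ)/def2-SVP, M06-2X/6-311+G(d,p)//B3LYP-D3(BJ)/def2-SVP raises the barrier, counted from the separated molecules, by 4.6 kcal/mol, both in electronic energy in the gas phase. Set against B3LYP-D3(BJ)/def2-SVP, ωB97X-D/6-311+G(d,p)//B3LYP-D3(BJ)/def2-SVP raises the barrier, counted from the separated molecules, by 6.2 kcal/mol, both in electronic energy in the gas phase.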